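`[CH3:7][OH:6].FC[CH:5]=[O:1]`

The reacting carbon of the alcohol, C7, carries nothing beyond hydrogens and its oxygen, while the reacting carbon of the carbonyl partner, C5, carries a fluoromethyl group: `[CH3:7][OH:6].FC[CH:5]=[O:1]>>[CH2:7]=[O:6].FC[CH2:5][OH:1]`. The step drawn here, read from left to right, is an uncatalysed transfer of two hydrogens from an alcohol to a carbonyl group. The alcohol is methanol, `[CH3:7][OH:6]`. C7 bears three hydrogens, one of them named H7, and is joined to O6, which bears H6. The two other hydrogens on C7 carry no label and stay where they are. The carbonyl partner is fluoroacetaldehyde, `FC[CH:5]=[O:1]`. C5 is an aldehyde carbon: it is double-bonded to O1, bears one hydrogen of its own, and is joined to a methylene carbon that carries the fluorine. The fluorine is bonded to that carbon alone, and neither of them stands on the list of atoms that change their bonds. Six bonds change among the four reacting heavy atoms and the two named hydrogens: two form, two break, and two change their order. H7 passes from carbon to carbon: the H7-C7 bond breaks and the H7-C5 bond forms. H6 passes from oxygen to oxygen: the O6-H6 bond breaks and the H6-O1 bond forms. C7-O6 rises to a double bond, and C5-O1 drops to a single bond. The products are formaldehyde, `[CH2:7]=[O:6]`, in which O6 bears no hydrogen, and fluoroethanol, `[OH:1][CH2:5]CF`, in which C5 now bears the former H7 and O1 bears the former H6. Electronic energies in the gas phase, barriers from the separated molecules; both levels on geometries from B3LYP-D3(BJ)/def2-SVP. At B3LYP-D3(BJ)/def2-SVP this step's barrier is 19.6 kcal/mol, at B3LYP-D3(BJ)/def2-TZVP 25.0 kcal/mol: a move by +5.4 kcal/mol. Eight of ten of the 92 steps of its class computed alike show a move between +4.6 kcal/mol and +6.2 kcal/mol, with a median of +5.5 kcal/mol: this step lies inside that span. For a next step of this class computed alike: add the class's median to the barrier at B3LYP-D3(BJ)/def2-SVP and allow for 0.9 kcal/mol: in eight of ten or more of these steps the sum lay that near the barrier at B3LYP-D3(BJ)/def2-TZVP. On this step itself 19.6 kcal/mol with the median added gives 25.1 kcal/mol, 0.1 kcal/mol from the 25.0 kcal/mol at B3LYP-D3(BJ)/def2-TZVP: within that allowance; with nothing added the two barriers lie 5.4 kcal/mol apart; this step is itself among the 92 steps counted.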